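On seeing `c1c(F)ccc(c1)-c1[n+](c2cc[c:8](cc2[n+]([O-])c1C#N)[Cl:2])[O-].[O-:9][c:6]1ccccc1>>c1cccc[c:6]1[O:9][c:8]1cc2c([n+]([O-])c(c(C#N)[n+]2[O-])-c2ccc(F)cc2)cc1.[Cl-:2]`, the forecaster thought that the fused ring should be strongly electron-poor. The step is an attack by an anionic nucleophile at an aromatic carbon that carries a halogen. O9 of the phenoxide forms a new bond to C8, C8-Cl2 breaks, and chloride leaves.

The forecaster reasoned that the two nitrogen oxide groups would pull charge out of the ring. It reasoned that the cyano group would extend that acceptor system, and so mistakenly held that negative charge added at C8 could spread into the ring nitrogens and the cyano group, when resonance carries that charge to only one of those nitrogens and not into the cyano group. The forecaster judged phenoxide to be a much weaker nucleophile than an alkoxide, so the attack should face a real barrier. It expected the bare anion in the gas phase and the high electron affinity of the substrate to keep that climb in check. The forecaster reasoned that the attraction between the two partners would be partly given up as O9 reached C8 and that carbon puckered. The forecaster inferred a barrier height from these points.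

As for the lengths, the forecaster expected C8-O9 at the top to be substantially formed but longer than a normal aryl ether bond. It expected C8-Cl2 to be stretched at that point. The forecaster reasoned that the ring could absorb the charge, so the chloride would not need to be far gone at the top. The forecaster expected the chlorine to stay fairly close to C8.

A neural network potential named OrbMol v2 gave the geometries and energies. In what follows, gas-phase electronic energy is meant, measured from the complex of both partners.

The energy balance of the step comes to a -16.3 kcal/mol reaction energy, from one end of the path to the other, the products lying together as one complex. This step faces a barrier of 10.7 kcal/mol. The blind forecast of 13.0 kcal/mol for the barrier was 2.3 kcal/mol too high. The start is one located arrangement of the partners, in one conformer, which need not be the lowest.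

Next come the bonds. The charges and the Wiberg bond orders are from GFN2-xTB. The ether link in the product shows C8-O9 measuring 1.36 Å at the product end. At the top of the climb, the saddle point shows C8-O9 at 1.85 Å in the transition structure. The forecast of 1.85 Å for C8-O9 was right to the printed digit. The same structure carries C8-O9 with a bond order of 0.44 and C6-O9 with a bond order of 1.20.

The leaving chlorine appears there as C8-Cl2 with a bond order of 0.95. The reactant carries C8-Cl2 at 1.73 Å at the start of the path, and the saddle point shows C8-Cl2 measuring 1.76 Å in the transition state. The forecast of 2.05 Å for C8-Cl2 was 0.29 Å too long. The potential was trained to match ωB97M-V with def2-TZVPD. The energy of the saddle point was lowered by three tenths of a kcal/mol, a correction fitted to DFT on similar steps.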